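Question: how does the computed barrier of the ring closure between `[CH2:3]=[N+:2]([O-:4])C(C)(C)C` and `[CH:7]#[C:9]C` depend on the level at which the energy is evaluated?

At the saddle point the reacting atoms N2, C3, C7, C9 and O4 make up a ring of five atoms. It comes about when the methylene carbon C3 of `CC(C)(C)[N+:2](=[CH2:3])[O-:4]` meets the terminal carbon C7 of `C[C:9]#[CH:7]`, while the oxygen O4 meets C9, the alkyne carbon that bears the methyl group. C3-C7 forms and O4-C9 forms. As drawn, C3-N2 drops to a single bond, and C7-C9 goes from a triple bond to a double bond. The tert-butyl group stays on N2 throughout, and the formal charges on N2 and O4 are gone in the product `CC1=CCN(C(C)(C)C)O1`.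

The saddle point and the minima on both sides were optimised at B3LYP-D3(BJ)/def2-SVP in the gas phase; every other level is a single point on those geometries. Two things are open. What does going to each other level do to the barrier? How high is the barrier at each of them?

One convention is needed for the energies: unless something else is named, an energy here is an electronic energy at B3LYP-D3(BJ)/def2-SVP in the gas phase, and a barrier is counted from the separated molecules.

The dispersion term is taken before the change of basis set. By the calculation, at B3LYP-D3(BJ)/def2-SVP, in electronic energy, the D3(BJ) dispersion term lowers the barrier, counted from the separated molecules, by 6.5 kcal/mol. With the same functional and another basis set, set against B3LYP-D3(BJ)/def2-SVP, B3LYP-D3(BJ)/6-31G(d)//B3LYP-D3(BJ)/def2-SVP moves the barrier, counted from the separated molecules, by 1.0 kcal/mol, which counts as about the same, both in electronic energy in the gas phase. Next come the two levels with the triple-zeta basis set. For one of them, set against B3LYP-D3(BJ)/def2-SVP, M06-2X/def2-TZVP//B3LYP-D3(BJ)/def2-SVP raises the barrier, counted from the separated molecules, by 5.9 kcal/mol, both in electronic energy in the gas phase. For the other, set against B3LYP-D3(BJ)/def2-SVP, PBE0-D3(BJ)/def2-TZVP//B3LYP-D3(BJ)/def2-SVP raises the barrier, counted from the separated molecules, by 2.2 kcal/mol, both in electronic energy in the gas phase.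

Now the barriers themselves, in that order of levels: the barrier in electronic energy above the separated molecules in the gas phase, always with the saddle point and the minima on both sides as optimised at B3LYP-D3(BJ)/def2-SVP, comes to 8.5 kcal/mol at B3LYP-D3(BJ)/def2-SVP, 15.0 kcal/mol at B3LYP/def2-SVP, 7.6 kcal/mol at B3LYP-D3(BJ)/6-31G(d), 14.4 kcal/mol at M06-2X/def2-TZVP and 10.7 kcal/mol at PBE0-D3(BJ)/def2-TZVP.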